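What happens to the atoms of this tetrazole when it loses dinitrogen, and what margin do I keep on the barrier of a further step of the class?

Start with the groups on the ring atoms: in `COC(=O)Oc1ccccc1-[c:5]1[n:3][n:6][n:4](C)[n:8]1>>COC(=O)Oc1ccccc1[C:5]#[N+:8][N-:4]C.[N:3]#[N:6]`, N4 carries a methyl group and C5 carries a benzene ring. The step drawn here, read from left to right, is a loss of dinitrogen from a 2-substituted tetrazole to a nitrile imine.

That benzene ring has a methyl carbonate group, joined through an oxygen, on the ring carbon next to the one bonded to C5. The tetrazole is a five-membered ring with C5, N3, N6, N4 and N8 in turn, so C5 has N3 and N8 as neighbours, and N4 has N6 and N8. The reactant as drawn has no formal charges. Two bonds break: C5-N3 and N4-N6. Those two cuts free N3 and N6 from the ring as one molecule, `N#N`, drawn with a triple bond between the two nitrogens. What remains is an open chain, `C[N-:4][N+:8]#[C:5]c1ccccc1OC(=O)OC`, in which N8 stands between C5 and N4. The drawing has a triple bond between C5 and N8, a positive formal charge on N8, and a negative formal charge on N4, the end of the chain with the methyl group.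

The structures are the gas-phase ones throughout, and a solvent model is laid on them in single-point calculations; every barrier here is an electronic energy at B3LYP-D3(BJ)/def2-SVP; a barrier is counted from the reactant at its lowest located minimum. This step's barrier is 43.0 kcal/mol in the gas phase and 45.3 kcal/mol in a conductor-like polarizable continuum model of toluene, and the shift is +2.3 kcal/mol. Across the 274 steps counted in this class, the shift of the barrier has +1.7 kcal/mol as its median and +0.6 kcal/mol to +2.0 kcal/mol as the span of eight in ten; this step is one of the counted; it lies above that span. When a further step of the class is taken up, the class's rule gives that step's barrier in the conductor-like model of toluene as the one in the gas phase plus 1.7 kcal/mol, plus or minus 1.1 kcal/mol (so far does the span reach from its median); the margin is on the shift alone, not on how true the continuum model is; at 1.1 kcal/mol the margin is over half of the median's 1.7 kcal/mol: the rule says which way the barrier shifts rather than how far. Worked through for this step, 43.0 kcal/mol plus 1.7 kcal/mol equals 44.7 kcal/mol; the calculation in the conductor-like model of toluene gives 45.3 kcal/mol, so that 0.6 kcal/mol lies between the two, inside the margin; the barrier in the gas phase, left as it is, lies 2.3 kcal/mol from the value computed in the conductor-like model of toluene; a step past the span's end nearer the median may still be inside the margin, which goes by the longer side.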